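Look at the groups on the labelled atoms of this step: `C=[C:7]=[C:3](C)/[CH:6]=[CH:2]\N>>C=[C:7]1[C:3]2(C)[CH:6]1[CH:2]2N`. The steps classed with this one are steps that start from one molecule, taken from a public data set and computed anew; they share one pattern of bonds with it: two carbon-carbon bonds form and two carbon-carbon double bonds become single bonds. Membership goes by the changing bonds and by which of them share an atom, not by what else the molecule bears; the largest member has 9 non-hydrogen atoms. What sits on the reacting atoms? The reactant is an open chain of five carbons with a methyl branch. At one end, C2 bears an amino group and a hydrogen, and a double bond joins it to C6, which bears a hydrogen. A single bond links C6 to C3. C3 carries the methyl group and a double bond to C7, and C7 has a further double bond to the methylene end of the chain. Which bonds change? C3-C2 forms, between the carbon with the methyl group and the carbon with the amino group. C6-C7 forms, and it reaches the central carbon of the two adjacent double bonds. C3-C7 drops to a single bond, and C6-C2 drops to a single bond. What is new in the product? Two three-membered rings share the bond C3-C6, one with C2 as its third atom and the other with C7. C3 now bears the methyl group and three ring carbons, C2 the amino group, a hydrogen and two ring carbons, C6 a hydrogen and three ring carbons, and C7 two ring carbons and the double bond to the methylene group. In this class one molecule passes through the saddle point; level, geometries and harmonic frequencies: B3LYP-D3(BJ)/def2-SVP, gas phase; both barriers count from the minimum at the reactant end of the path. Zero-point energy is what a molecule's vibrations keep at absolute zero; a barrier takes in its change from starting point to saddle point. For this step the calculation gives 74.9 kcal/mol in electronic energy and 72.0 kcal/mol with zero-point energy: its correction is -2.9 kcal/mol. The class is counted over 45 steps: their median correction is -1.7 kcal/mol, and four in five of them fall between -2.5 kcal/mol and -0.2 kcal/mol; the step told here lies under that range. To estimate a further step of this class, take 1.7 kcal/mol off its electronic barrier and expect to be within 1.5 kcal/mol, as for at least four in five counted steps. Checked on this step itself: 73.2 kcal/mol from the rule, 72.0 kcal/mol from the calculation, a distance of 1.2 kcal/mol, inside the margin; the margin is the greater distance from the median to an end of the range, so a step past the end nearer the median may still fall inside it.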